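`C[C:3](C)=[C:1]=O.Cl[C:7]#[CH:6]`

Two bonds to make, C3-C7 and C1-C6, and two to take down in order, C3-C1 and C6-C7, all in `C[C:3](C)=[C:1]=O.Cl[C:7]#[CH:6]>>C[C:3]1(C)[C:1](=O)[CH:6]=[C:7]1Cl`. As drawn, from left to right, this step is a [2+2] cycloaddition of a ketene with an alkyne to a cyclobutenone.

Start with the ketene. C1 is the middle atom of its three-atom chain, double-bonded to the oxygen on one side and to C3 on the other, and it carries nothing else. C3 is the other carbon of that chain and bears two methyl groups, with no hydrogen on it. The alkyne is a two-carbon molecule: C7 bears the chlorine, C6 bears the one hydrogen, and a triple bond joins them.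

The labels fix the pairing. C3, the dimethyl carbon, bonds to C7, the chlorine-bearing carbon, and C1, the carbonyl carbon, bonds to C6, the hydrogen-bearing carbon. The ketene puts its C3-C1 bond into the new ring, and the alkyne puts in its C6-C7 bond. C3-C1, drawn double in the ketene, drops to a single bond. C6-C7, drawn triple in the alkyne, is drawn double in the product.

What is new in the product is a four-membered ring of C3, C1, C6 and C7. C1 is now a ring ketone carbon with its oxygen, C3 a ring carbon with its two methyl groups, and the ring double bond lies between C6, with its hydrogen, and C7, with its chlorine.

On geometries from B3LYP-D3(BJ)/def2-SVP throughout: electronic energies in the gas phase, with barriers from the separated molecules. This step's barrier is 21.0 kcal/mol at B3LYP-D3(BJ)/def2-SVP and 29.7 kcal/mol at ωB97M-V/def2-TZVP: it moves by +8.7 kcal/mol. Eight of ten of the 51 steps of its class computed alike show a move between +5.7 kcal/mol and +7.8 kcal/mol, with a median of +6.7 kcal/mol: this step lies over the upper end of that span. A next step of this class computed alike: its barrier at B3LYP-D3(BJ)/def2-SVP plus the class's median, give or take 1.1 kcal/mol, is what to expect at ωB97M-V/def2-TZVP: it held in eight of ten or more of these steps. For this step the sum is 27.7 kcal/mol and the barrier at ωB97M-V/def2-TZVP 29.7 kcal/mol: 2.0 kcal/mol apart, outside the allowance; with nothing added the two barriers lie 8.7 kcal/mol apart; this step is one of the 51 steps counted.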